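I start from what is drawn. In `CC(=O)[CH:6]=[N+:4]=[N-:9]` the carbon C6 bears an acetyl group and is joined to N4, which is joined to the terminal N9. In `C/[CH:3]=[CH:1]/C=O` the carbon C1 bears the aldehyde group and C3 bears a methyl group. The product is `CC(=O)[C@@H:6]1[N:4]=[N:9][C@@H:3](C)[C@@H:1]1C=O`. C6-C1 forms. N9-C3 forms. C1-C3 drops to a single bond, and so does C6-N4. The reacting atoms close a ring of five atoms.

Now the height of the climb, without a computer. The forecaster reasoned that C6 is the nucleophilic end of the diazo group and that C3 is the electrophilic carbon of the enal. It reasoned that the natural pairing would join these two, whereas this path joins C6 to C1. That mismatch should push the barrier up. The forecaster thought the acetyl group makes the diazo partner less nucleophilic. It expected the methyl group on C3 to make the alkene less electrophilic. For the reaction energy, the forecaster argued that trading two pi bonds for two sigma bonds should pay well. It expected the lost conjugation on both partners to take some of that back.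

I fix my convention: barriers are counted from the separated molecules; unless something else is named they are given in electronic energy, in the gas phase, at ωB97M-V/def2-TZVP//B3LYP-D3(BJ)/def2-SVP. For the saddle point the calculation finds an 18.4 kcal/mol barrier in electronic energy above the separated molecules at ωB97M-V/def2-TZVP//B3LYP-D3(BJ)/def2-SVP in the gas phase. On the climb, the blind forecast of 21.0 kcal/mol for the barrier in electronic energy above the separated molecules at ωB97M-V/def2-TZVP//B3LYP-D3(BJ)/def2-SVP in the gas phase came out 2.6 kcal/mol too high. The product side comes with a -27.9 kcal/mol reaction energy in electronic energy between the separate, relaxed molecules of the two sides at ωB97M-V/def2-TZVP//B3LYP-D3(BJ)/def2-SVP in the gas phase. The blind forecast of -29.0 kcal/mol for the reaction energy in electronic energy between the separate, relaxed molecules of the two sides at ωB97M-V/def2-TZVP//B3LYP-D3(BJ)/def2-SVP in the gas phase came out 1.1 kcal/mol too low, which counts as a hit.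

Next question: from where do I count? There is a second starting point, and from it I get a 22.4 kcal/mol barrier in electronic energy above the complex of the two partners at ωB97M-V/def2-TZVP//B3LYP-D3(BJ)/def2-SVP in the gas phase. At the geometry's own level, counted from the complex of the two partners the barrier in electronic energy at B3LYP-D3(BJ)/def2-SVP in the gas phase is 6.5 kcal/mol higher than counted from the separated molecules. One caution: in a basis of this size each partner borrows the other's basis functions once the two are close, which lowers the complex and the transition state by a few kcal/mol against the separated molecules (basis-set superposition).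

Then the level. I commit to one set of geometries: keeping the structures of the saddle point and of the minima on both sides as B3LYP-D3(BJ)/def2-SVP gave them, the barrier in electronic energy above the separated molecules in the gas phase is 14.0 kcal/mol at B3LYP-D3(BJ)/def2-SVP, 18.4 kcal/mol at B3LYP-D3(BJ)/def2-TZVP, 20.2 kcal/mol at M06-2X/def2-TZVP and 18.4 kcal/mol at ωB97M-V/def2-TZVP. Against the geometry's own level, going from B3LYP-D3(BJ)/def2-SVP to B3LYP-D3(BJ)/def2-TZVP//B3LYP-D3(BJ)/def2-SVP, in electronic energy in the gas phase, raises the barrier, counted from the separated molecules, by 4.4 kcal/mol. With the other functional, going from B3LYP-D3(BJ)/def2-SVP to M06-2X/def2-TZVP//B3LYP-D3(BJ)/def2-SVP, in electronic energy in the gas phase, raises the barrier, counted from the separated molecules, by 6.2 kcal/mol.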